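The forecaster's first thought on seeing `COC(=O)[C:4]#[N+:5][N-:8]C.c1ccc(C[C:1]#[CH:6])nc1>>COC(=O)[c:4]1[n:5][n:8](C)[cH:6][c:1]1Cc1ccccn1` was that the carbon-carbon triple bond should add across the two ends of the chain C4, N5, N8. Two bonds form, C4-C1 and N8-C6, and the product carries a five-membered ring made of C4, N5, N8, C6 and C1. The step drawn here, read from left to right, is a 1,3-dipolar cycloaddition of a nitrile imine to an alkyne. In the labels of the drawing, partner A is `C[N-:8][N+:5]#[C:4]C(=O)OC`, which bears C4, N5 and N8, and partner B is `[CH:6]#[C:1]Cc1ccccn1`, which bears C1 and C6.

The forecaster reasoned that the triple bond and the dipole's cumulated system would simply be redirected into the new ring. It concluded that the step should be strongly downhill and that the saddle point should sit well toward the reactant side. The forecaster reasoned that the ester group on C4 should lower the frontier orbitals of the dipole and make C4 its electrophilic end. It judged, probably mistakenly, that the substituted alkyne carbon C1 should be the more nucleophilic of the two alkyne carbons (in such an alkyl alkyne that is normally the terminal carbon, here C6). From this pairing the forecaster expected the carbon-carbon contact to be clearly shorter at the saddle point than the nitrogen-carbon contact. The forecaster thought that the nitrogen end of the dipole should be the softer partner and that the terminal C6 should be flexible. Both forming bonds were expected to be still long at the saddle point. On the height of the barrier, the forecaster argued that a reactive dipole bearing an ester should need only modest distortion to meet an alkyl alkyne. It expected the alkyne to bend at both carbons and the dipole to bend at N5. The forecaster reasoned that the large release of energy should keep the saddle point early.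

The optimised saddle point has C4-C1 measuring 2.32 Å at the transition state. The forecast of 2.25 Å for C4-C1 is 0.07 Å shorter than the calculated value and counts as a hit. The other new contact comes out with N8-C6 measuring 2.43 Å. The forecast of 2.50 Å for N8-C6 is 0.07 Å longer than the calculated value and counts as a hit. The path ends with C4-C1 measuring 1.43 Å at the product end of the path and N8-C6 measuring 1.37 Å.

Lengths alone leave open how far the bonding has come, and the electronic structure speaks to that. Bond orders are Wiberg bond orders in the IAO basis and charges are IAO charges, at B3LYP-D3(BJ)/def2-SVP. The bond order of C4-C1 at the transition state, 0.22, and that of N8-C6, 0.19, are about the same. C4-C1 has made 17% of its change in bond order at the transition state, and N8-C6 has made 15% of its change in bond order. C4-C1 and N8-C6 are about equally far along at the transition state. The bonds already present in the partners stand at an N5-N8 bond order of 1.52 at the transition state, a C4-N5 bond order of 2.00 and a C1-C6 bond order of 2.64. The structure carries a net charge of 0.00 e on partner A at the transition state and a net charge of 0.00 e on partner B at the transition state. The calculation adds a synchronicity of 0.93 at the transition state, and along the path the bonds change in one stage. The blind forecast that the transition state would be early holds: the saddle point is early.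

The energies come next. What follows is electronic energy at PBE0-D3(BJ)/def2-TZVP on geometries from B3LYP-D3(BJ)/def2-SVP in the gas phase wherever nothing else is named, with each barrier counted from the separated molecules. Over the whole step the calculation gives a reaction energy in electronic energy between the separate, relaxed molecules of the two sides at PBE0-D3(BJ)/def2-TZVP//B3LYP-D3(BJ)/def2-SVP in the gas phase that comes to -117.9 kcal/mol. On the frontier orbitals, the gap from the HOMO of partner A to the LUMO of partner B at B3LYP-D3(BJ)/def2-SVP, 5.6 eV, and the gap from the HOMO of partner B to the LUMO of partner A at B3LYP-D3(BJ)/def2-SVP, 5.7 eV, are about the same. Turning to the cost of reaching the saddle point, the electronic distortion energy of partner B at B3LYP-D3(BJ)/def2-SVP in the gas phase, 8.1 kcal/mol, is smaller than that of partner A, 12.0 kcal/mol. The 12.0 kcal/mol of electronic energy to distort partner A, the 8.1 kcal/mol of electronic energy to distort partner B and the electronic interaction energy of -15.9 kcal/mol between them add up to the barrier of 4.2 kcal/mol in electronic energy above the separated molecules at B3LYP-D3(BJ)/def2-SVP in the gas phase. For a continuum surrounding, going from the gas phase to the SMD (solvation model based on density) continuum model of toluene at B3LYP-D3(BJ)/def2-SVP, in electronic energy, raises the barrier, counted from the separated molecules, by 1.5 kcal/mol. In the other direction of polarity of the medium, going from the gas phase to the SMD (solvation model based on density) continuum model of acetonitrile at B3LYP-D3(BJ)/def2-SVP, in electronic energy, moves the barrier, counted from the separated molecules, by 1.0 kcal/mol, which counts as about the same. On the geometries optimised at B3LYP-D3(BJ)/def2-SVP, the saddle point's and those of the minima on both sides, the barrier in electronic energy above the separated molecules in the gas phase comes to 4.2 kcal/mol at B3LYP-D3(BJ)/def2-SVP, 2.9 kcal/mol at B3LYP-D3(BJ)/6-31G(d), 11.1 kcal/mol at M06-2X/def2-TZVP, 7.7 kcal/mol at ωB97X-D/def2-SVP and 7.5 kcal/mol at PBE0-D3(BJ)/def2-TZVP. The blind forecast of 10.5 kcal/mol for the barrier in electronic energy above the separated molecules at PBE0-D3(BJ)/def2-TZVP//B3LYP-D3(BJ)/def2-SVP in the gas phase lies 3.0 kcal/mol over the calculated value.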